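A sceptic starts with the drawing, the one thing that can be checked by eye: `CC(C)C[N+:8]([B-:9](F)(F)[CH2:6][CH:7]=[CH2:5])=[CH2:3]>>CC(C)C[N:8]([B:9](F)F)[CH2:3][CH2:5][CH:7]=[CH2:6]`. On the left, B9 carries two fluorines, the bond to N8 and the methylene carbon C6. C6 is joined to C7, and C7 is double-bonded to C5, a methylene end, so an allyl group hangs on boron. N8 carries an isobutyl group and is double-bonded to C3, another methylene end. N8 bears the formal positive charge and B9 the formal negative charge, and the right side shows neither. Walk from C3 through N8, B9, C6 and C7 to C5: that makes six atoms, and the two ends of the walk are the atoms that the right side joins. Now compare the two sides bond by bond. C5-C3 is a new bond and C6-B9 is lost. C7-C6 rises to a double bond, C5-C7 drops to a single bond, and N8-C3 drops to a single bond. As drawn, from left to right, this step is a transfer of the allyl group from boron to the imine carbon within the adduct of an allylborane with an imine, over a ring of six, giving an aminoborane. The calculation places these six atoms in a chair at the saddle point. The path has a single stage.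

Terms come ahead of any figure. The level is B3LYP-D3(BJ)/def2-SVP in the gas phase, the energies are given in electronic energy and a barrier is counted from the minimum at the reactant end of the path, unless something else is named. Likewise, by bond order is meant the Wiberg bond order in the IAO basis.

So to the atoms themselves. Take C3 and C5, the pair to be joined, and then C6 and B9, the pair to be parted. How far apart do they stand on the way up? 24% of the way along the stretch of the path in which the bonds change, the electronic energy at B3LYP-D3(BJ)/def2-SVP in the gas phase lies 4.1 kcal/mol above the minimum at the reactant end of the path; C5-C3 measures 2.34 Å (bond order 0.23), C6-B9 measures 1.71 Å (0.72). Where, along this stretch, is the transition state itself? 41% of the stretch of the path in which the bonds change lies before the transition state. Is that transition state early or late? Early or late is judged here by the bond orders: on average the two forming and breaking bonds have come 37% of their way at the transition state (early under 40%, late over 60%), which makes it early; the place on the way, in per cent of the stretch, is a second measure. And how high does it stand over the adduct? The calculation gives a 5.7 kcal/mol barrier in electronic energy above the minimum at the reactant end of the path at B3LYP-D3(BJ)/def2-SVP in the gas phase. Beside it stands an 8.8 kcal/mol barrier in electronic energy above the minimum at the reactant end of the path at ωB97M-V/def2-TZVP//B3LYP-D3(BJ)/def2-SVP in the gas phase.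

Back to C5-C3 and C6-B9, now on the other side of the saddle point. What do they measure there? 97% of the way along the stretch of the path in which the bonds change, the electronic energy at B3LYP-D3(BJ)/def2-SVP in the gas phase lies 16.9 kcal/mol below the minimum at the reactant end of the path; C5-C3 measures 1.56 Å (bond order 0.96), C6-B9 measures 2.51 Å (0.08). The point at 97% of that stretch is not the path's end: its energy stands 5.5 kcal/mol above the minimum at the product end of the path. The step comes out with a reaction energy of -22.4 kcal/mol in electronic energy between the minima at the two ends of the path at B3LYP-D3(BJ)/def2-SVP in the gas phase.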